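Student: What happens to a computed barrier on the way from electronic energy to free energy, and does it go alike for two quite different reactions?

Tutor: Let us start from the bonds that form or break in each reaction. The first reaction is `C[CH:2]([O:10][C:13](=O)O)[NH2:3]>>C[CH:2]=[O:10].O=[C:13](O)[NH2:3]`. Look at the left side of the arrow. The carbon C2 bears a methyl group, a hydrogen, the amino nitrogen N3 and the oxygen O10. O10 leads on to C13, a carbonyl carbon that also carries a hydroxyl group. In words, the molecule is a monoester of carbonic acid, with an amino group on the carbon next to the ester oxygen. C13-N3 forms, and the amino nitrogen is then bound to the carbonyl carbon. C13-O10 breaks and C2-N3 breaks. C2-O10 rises to a double bond. The atoms C2, N3, C13 and O10 are the reacting atoms, and at the transition state they form a ring of four. What is there at the end? One product is acetaldehyde, `C[CH:2]=[O:10]`, whose carbonyl group is new. The other is carbamic acid, `O=[C:13](O)[NH2:3]`, in which C13 holds N3 in the place of O10. The two hydrogens on N3 and the hydrogen of the hydroxyl group stay where they were.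

The second reaction is `[O:12]=[C:8]1[C@H:11]2[CH:7]=[CH:9][C@@H:4]1[NH:14]2>>[O:12]=[c:8]1[nH:14][cH:4][cH:9][cH:7][cH:11]1`. Its starting molecule is a bicycle of six ring atoms. C11 and C4 are the two bridgeheads. Three bridges join them: the carbonyl carbon C8 with its oxygen O12, the nitrogen N14 with its hydrogen, and the pair C7 and C9 with a double bond between them. C8-N14 forms. C8-C4 breaks and N14-C11 breaks. Follow what remains. C8 is still bound to C11, N14 is still bound to C4, and the chain C11, C7, C9, C4 keeps its connections. With the new bond between C8 and N14 the same six atoms make up one single ring of six. The product is the pyridone `[O:12]=[c:8]1[nH:14][cH:4][cH:9][cH:7][cH:11]1`, a cyclic amide in which nitrogen and carbonyl carbon are neighbours. Six of the seven labelled atoms form a ring at the transition state, and C8-O12, a bond that is drawn double on both sides and changes only in its computed order, lies outside it.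

Where are the two alike, read off the drawings? In each, a nitrogen lets go of a saturated carbon and binds to a carbonyl carbon within the same molecule, and that carbonyl carbon gives up one of its old partners. In each, a link between nitrogen and carbonyl carbon is there at the end that was absent at the start. Where do they part? In the first reaction the partner given up is an oxygen, the starting molecule is an open chain, and the atoms end in two separate molecules. In the second reaction the partner given up is a carbon, the starting molecule is a bridged bicycle, and all atoms stay in one molecule. The groups around the reacting atoms differ too, and much else with them. As for the counting of molecules and hydrogens, the first reaction turns one molecule into two, the second reaction one into one; in neither is a hydrogen among the atoms whose bonds form or break.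

Next come the barriers. Each barrier is counted from the minimum at the reactant end of the path; all stand at ωB97M-V/def2-TZVP on geometries from B3LYP-D3(BJ)/def2-SVP in the gas phase. The frequencies at B3LYP-D3(BJ)/def2-SVP give the zero-point and thermal terms; the temperature is 298.15 K. The first reaction's barrier in kcal/mol: electronic energy 45.7; with zero-point energy 44.1; enthalpy 43.7; free energy (harmonic, 1 atm) 44.6; free energy (low modes after Grimme, 1 M) 44.6. From electronic energy to free energy, the second reaction's barrier in kcal/mol reads 42.5, 39.7 (zero-point energy added), 39.9 (enthalpy), 39.5 (free energy, harmonic, 1 atm), 39.5 (free energy, low modes after Grimme, 1 M).

Take the kinds of energy in their order. What does the zero-point energy do to each barrier? In the calculation, adding zero-point energy moves the second reaction's barrier by -2.8 kcal/mol and the first reaction's by -1.6 kcal/mol: the second reaction's step is the lower by 1.2 kcal/mol. The next thing to ask about is the passage from enthalpy to free energy. Here from enthalpy to free energy (harmonic, 1 atm) the first reaction's barrier shifts by +0.9 kcal/mol and the second reaction's by -0.4 kcal/mol; 1.3 kcal/mol lies between the two steps, and the higher one is the first reaction's. Then comes the change of standard state. Moving the standard state from 1 atm to 1 M leaves both free-energy barriers as they are: in each reaction one species goes in and one saddle point comes out. How do the two zero-point steps stand among other computed reactions of their own kind? Set against its kind, the first reaction's zero-point step, -1.6 kcal/mol, lies above the last tenth of the 1,588 computed reactions in which one molecule ends as more: median -4.2 kcal/mol, first and last tenth -6.1 kcal/mol and -2.3 kcal/mol. Likewise, the second reaction's zero-point step, -2.8 kcal/mol, lies between the first and the last tenth of the 5,363 computed reactions in which one molecule stays one: median -2.2 kcal/mol, first and last tenth -3.9 kcal/mol and -0.9 kcal/mol. Which barrier stands above the other, and by what gap? For this pair, the first reaction's barrier is the higher in both: by 3.2 kcal/mol in electronic energy and by 5.1 kcal/mol in free energy (low modes after Grimme, 1 M), a gap wider by 1.9 kcal/mol. And does the reaction that splits its molecule take the lower zero-point step? For these two, the zero-point step is not the lower for the reaction whose molecule ends as more: against the run of pairs of this kind, of which 66 in 100 show it.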